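The groups around the metal open this case, drawn here as `[RhH2+:1]<-1<-2(<-[CH2:6]=[CH:5]2c2c(c(=O)n(nc2-c2ccccc2)CCCC)NC)(<-[P:3](C)(C)CC[P:2]1(C)C)<-[OH]C>>[RhH+:1]<-1(<-[OH]C)([C@H:5](c2c(-c3ccccc3)nn(CCCC)c(=O)c2NC)[CH3:6])<-[P:3](C)(CC[P:2]1(C)C)C`. The ligands on Rh1 at the start include bis(dimethylphosphino)ethane and methanol. The diphosphine closes a chelate ring through P2 and P3, and Rh1 also carries H1, an unnamed hydrogen and the alkene C5-C6, held side-on. C5 bears a pyridazinone ring, which in turn carries phenyl, butyl and methylamino groups, while C6 is the terminal methylene carbon. The step is a hydride shift from a cationic rhodium dihydride to the end carbon of a bound alkene. C6-H1 forms while Rh1-H1 and Rh1-C6 turn into an agostic contact. In the end drawing C5 sits on Rh1 as an alkyl carbon, C6 is a methyl group, and the unnamed hydrogen remains on the metal. A neural network potential named OrbMol v2 gave the energies and coordinates. The drawing leaves several questions open. Does the alkene have to turn before H1 can reach C6? At the start the alkene is already lined up with the bond from Rh1 to H1. Does H1 leave the metal outright once it sits on carbon? It is not drawn, but at the end H1 and C6 are still held by Rh1, an agostic contact. How far does H1 move from Rh1, and does C6 let go along the way? Before the step Rh1-H1 is 1.57 Å, at the saddle point 1.61 Å, after the step 1.79 Å. Before the step Rh1-C6 is 2.25 Å, at the transition state 2.24 Å, after the step 2.29 Å. How does the new link between C6 and H1 develop? After the step C6-H1 reads 1.20 Å. No length is given for C6-H1 in the transition structure, where the method is less sure. What happens to the former alkene as it becomes an alkyl group? At the transition state C5-C6 is 1.42 Å; it is 1.38 Å before the step and 1.49 Å after the step. Does C5 tighten its hold on the metal? At the saddle point Rh1-C5 is 2.20 Å, after the step 2.10 Å, and the angle C5-Rh1-H1 moves from about 100° through about 80° at the saddle to 70°. How do the phosphorus atoms respond while the hydrogen moves? Rh1-P3 is 2.40 Å before the step, 2.36 Å at the transition state and 2.28 Å after the step. Rh1-P2 is 2.25 Å before the step, 2.30 Å in the transition structure and 2.34 Å after the step. What remains is the cost of the step and where it ends on the energy scale. OrbMol v2 aims to copy ωB97M-V/def2-TZVPD, and a small network trained at that level on like steps corrected the electronic energies. Electronic energies contain no zero-point energy, and a hydrogen moves in this step. The zero is the first minimum, with gas-phase electronic energy. The path from start to saddle point climbs over a barrier of 3.4 kcal/mol. The barrier rests on one initial conformer. The end minus the start comes to -0.9 kcal/mol, and the two count as level. One arrangement of the ligands was computed, and the system is a singly charged cation, computed without a counterion. Only this one step of the cycle was computed.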